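Look at what sits on the reacting atoms in `N(/c1ccc(C(C)=O)cc1)=C1\c2ccccc2C(=O)C(=C1)OC[C:3]#[CH:1].c1([N:7]=[N+:4]=[N-:9])ccc(OC)cc1>>[cH:1]1[n:7]([n:4][n:9][c:3]1COC1C(c2ccccc2/C(C=1)=N/c1ccc(C(C)=O)cc1)=O)-c1ccc(cc1)OC`. On C1 you find a hydrogen and nothing else. C3 carries a methylene group, and that methylene is tied through an oxygen to the ring system of the substrate. On the anisyl azide, N7 carries the anisyl ring, N4 is the central nitrogen and N9 is the terminal one.

Which bonds have to form? Two of them: C1-N7 and C3-N9. The product holds a five-membered triazole ring, with the methylene arm on it and the anisyl ring on one of its nitrogens.

As drawn, the step is a cycloaddition of an azide to a terminal alkyne that gives the 1,4-triazole.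

So what would you expect from these structures? The forecaster saw the drawings, the bonds that change, the method and the questions, and no number. It reasoned that the substrate would act almost as an ordinary alkyl alkyne. It thought that the oxygen and the methylene group would keep the quinone-imine part from activating the triple bond through conjugation. The forecaster expected a high cost for bending the azide and the alkyne. It also thought that an attraction between the quinone-imine part and the anisyl ring would be partly lost at the saddle point and would add to the barrier. For the geometry, the forecaster expected both new bonds to be long at the transition state. It reasoned that C1 with only its hydrogen would approach N7 more closely. It expected C3-N9 to be the longer of the two because of the substituent on C3. The origin of structures and energies is a neural network potential, OrbMol v2. The potential aims to copy ωB97M-V/def2-TZVPD. A small network taught on related steps at the potential's target DFT level corrected both geometries and energies.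

Now the transition state: how long are the new bonds there? The computed structure has C1-N7 at 2.11 Å and C3-N9 at 2.12 Å at the saddle point. On the first of these, the guess of 2.14 Å for C1-N7 ended up 0.03 Å too long. The guess of 2.27 Å for C3-N9 ended up 0.15 Å too long.

How far have the bonds changed in that picture? GFN2-xTB gave charges and Wiberg bond orders. For the new bonds the saddle point has C1-N7 with a bond order of 0.26 in the transition state and C3-N9 with a bond order of 0.28. The same saddle point has C1-C3 with a bond order of 2.57, N7-N4 with a bond order of 1.46 and N4-N9 with a bond order of 2.05.

And how high is the step? The measure is gas-phase electronic energy, from the partners' complex. This step has a barrier that comes to 23.2 kcal/mol. The blind guess of 23.0 kcal/mol for the barrier ended up 0.2 kcal/mol too low. Just one starting conformer and arrangement of the partners was followed.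

Where does the step finish? Between reactants and product, the computation finds an energy of reaction of -68.8 kcal/mol between the two end minima.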